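What does the transition state of this step look like, and what does it cost: `CCC(=O)[N-:7][N+:2](C)=[CH2:8].C[CH:6]=[CH2:5]>>CCC(=O)[N:7]1[N:2](C)[CH2:8][C@H:6](C)[CH2:5]1`?

The forecaster judged the terminal carbon C8 to be electrophilic, part of an iminium-like unit. It reasoned that N7 would be the nucleophilic end of the same molecule and that its charge would be tempered by the propanoyl carbonyl.

Before we follow that thought further, let us fix the names. As drawn, from left to right, this step is a 1,3-dipolar cycloaddition of an azomethine imine to an alkene. Partner A is `[CH2:8]=[N+:2](C)[N-:7]C(=O)CC`, which bears N2, N7 and C8, and partner B is `[CH2:5]=[CH:6]C`, which bears C5 and C6. Read off the drawing, C8-C6 and N7-C5 are the two bonds that form. The product as drawn holds a ring of five atoms. In that ring, N2 keeps its methyl group and N7 keeps the propanoyl group. C6 carries the methyl group of partner B, and C5 is its methylene end.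

With those names in hand, back to the reasoning. The forecaster expected C8-C6 to lead, since positive character on partner B should gather on C6 beside the methyl group. It reasoned that N7-C5 would lag, since N7 should be less nucleophilic once the carbonyl shares its charge. The C8-C6 distance should then be clearly shorter than the N7-C5 distance. The forecaster pictured both distances well beyond their final bond lengths, and it concluded that the transition state would be central. The forecaster reasoned that a stabilised acyl dipole would find no electronic matching in an unactivated alkene, and it expected to see that in the barrier. It also expected the lost translational and rotational freedom to add to the electronic barrier. From all this it guessed a distance for each forming bond and one free-energy barrier above the complex.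

Now let us walk through the calculation, starting with the geometry. The exo saddle point has a single imaginary frequency of 337i cm-1, and the path runs in one stage. Take the carbon-carbon contact to begin with: the optimised structure has C8-C6 measuring 2.24 Å at the transition state. The forecast of 2.20 Å for C8-C6 proved 0.04 Å too short, which counts as a hit. At the nitrogen end of the dipole, the structure has N7-C5 measuring 2.28 Å. The forecast of 2.45 Å for N7-C5 proved 0.17 Å too long.

Now watch the motion at the saddle point. C8-C6 makes up 74% of the stretching of the two forming bonds in the imaginary mode, and N7-C5 makes up 26% of the stretching of the two forming bonds in the imaginary mode. For comparison, the finished ring has C8-C6 measuring 1.54 Å at the product end of the path and N7-C5 measuring 1.47 Å.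

To say how far the bonds have come, we need a yardstick. The charges are IAO charges and the bond orders are of Wiberg's kind, in the IAO basis, at B3LYP-D3(BJ)/def2-SVP. The saddle point carries a C8-C6 bond order of 0.34 at the transition state and an N7-C5 bond order of 0.28. The two reacting bonds drawn double in the reactants show a C8-N2 bond order of 1.41 and a C6-C5 bond order of 1.58. C8-C6 stands at 35% of its change in bond order, and N7-C5 stands at 29% of its change in bond order. On average the two forming bonds stand at 32% of their change in bond order. Where, then, does the saddle point lie along the path? The blind forecast that the transition state would be central does not hold: the saddle point is early.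

That leaves the cost, your second question. The level is ωB97M-V/def2-TZVP//B3LYP-D3(BJ)/def2-SVP in the gas phase, the energies are given in free energy (low modes after Grimme, 1 M) and a barrier is counted from the complex of the two partners, unless something else is named. Start with what it takes to bend the reactants: the electronic distortion energy of partner A at B3LYP-D3(BJ)/def2-SVP in the gas phase, 15.1 kcal/mol, is larger than that of partner B, 6.5 kcal/mol. Once distorted, the two partners attract each other, with an electronic interaction energy of -13.2 kcal/mol between the two distorted partners at the transition state at B3LYP-D3(BJ)/def2-SVP in the gas phase. Across the frontier orbitals, the gap from the HOMO of partner A to the LUMO of partner B at B3LYP-D3(BJ)/def2-SVP, 6.5 eV, is larger than the gap from the HOMO of partner B to the LUMO of partner A at B3LYP-D3(BJ)/def2-SVP, 5.3 eV. For the whole step the calculation gives a -36.6 kcal/mol reaction energy in free energy (low modes after Grimme, 1 M) between the minima at the two ends of the path at ωB97M-V/def2-TZVP//B3LYP-D3(BJ)/def2-SVP in the gas phase.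

Last comes the barrier itself. With the saddle point and the minima on both sides kept as optimised at B3LYP-D3(BJ)/def2-SVP, the barrier in free energy (low modes after Grimme, 1 M) above the complex of the two partners in the gas phase comes to 13.7 kcal/mol at B3LYP-D3(BJ)/def2-SVP, 14.0 kcal/mol at PBE0-D3(BJ)/def2-TZVP, 15.8 kcal/mol at ωB97X-D/def2-SVP, 18.2 kcal/mol at ωB97X-D/def2-TZVP and 17.3 kcal/mol at ωB97M-V/def2-TZVP. The blind forecast of 26.0 kcal/mol for the barrier in free energy (low modes after Grimme, 1 M) above the complex of the two partners at ωB97M-V/def2-TZVP//B3LYP-D3(BJ)/def2-SVP in the gas phase proved 8.7 kcal/mol too high.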